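`Clc1ccc([CH:4]=[N+:7]=[N-:9])cc1.C1COC([C:1]#[CH:3])O1`

Let me read the drawing. On one side I have a diazo group: C4 is joined to N7, and N7 is joined to N9. C4 carries one hydrogen and a benzene ring with chlorine in the para position. N7 bears a formal plus charge and N9 a formal minus charge. On the other side I have an alkyne: C1 and C3 share a triple bond. C3 is the terminal carbon and carries one hydrogen. C1 carries a dioxolane ring, attached through the carbon between its two oxygens.

Here is the step as drawn: `Clc1ccc([CH:4]=[N+:7]=[N-:9])cc1.C1COC([C:1]#[CH:3])O1>>Clc1ccc([C@H:4]2[N:7]=[N:9][C:1](C3OCCO3)=[CH:3]2)cc1`.

As drawn, from left to right, this step is a 1,3-dipolar cycloaddition of a diazo compound to an alkyne.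

Now the bonds. C4-C3 forms. N9-C1 forms. So the benzene-bearing carbon C4 ends up bonded to the terminal carbon C3, and the dioxolane-bearing carbon C1 ends up bonded to the terminal nitrogen N9. The new ring in the drawing runs C4, N7, N9, C1, C3 and back to C4. It holds two nitrogens and three carbons. C4-N7 drops to a single bond. C3-C1 is a triple bond on the left and a double bond on the right. N9-N7 is drawn double on both sides. Each nitrogen is free of formal charge on the right. The chlorinated ring stays on C4, the dioxolane ring stays on C1, and C3 keeps its hydrogen.

I fix my terms now. Energies are given in electronic energy at B3LYP-D3(BJ)/def2-SVP in the gas phase and a barrier is counted from the complex of the two partners, unless something else is named. Charges are IAO charges and bond orders are Wiberg bond orders in the IAO basis.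

I start the path with two pairs of atoms: C4 with C3, and N9 with C1. 26% of the way along the stretch of the path in which the bonds change, the electronic energy at B3LYP-D3(BJ)/def2-SVP in the gas phase lies 18.2 kcal/mol above the complex of the two partners; C4-C3 measures 2.30 Å (bond order 0.23), N9-C1 measures 2.34 Å (0.19).

Where does the transition state lie? 32% of the stretch of the path in which the bonds change lies before the transition state.

How high is it? The calculation finds a barrier of 18.8 kcal/mol in electronic energy above the complex of the two partners at B3LYP-D3(BJ)/def2-SVP in the gas phase, beside a barrier of 19.8 kcal/mol in electronic energy above the complex of the two partners at ωB97M-V/def2-TZVP//B3LYP-D3(BJ)/def2-SVP in the gas phase.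

Is this transition state early or late? Early or late is judged here by the bond orders: on average the two forming bonds have come 27% of their way at the transition state (early under 40%, late over 60%), which makes it early; the place on the way, in per cent of the stretch, is a second measure.

I commit to the picture of the step as a whole. In the calculation, along the path the bonds change in one stage.

Then I turn to the same two pairs once more, C4 with C3 and N9 with C1, on the far side of the saddle point. 76% of the way along the stretch of the path in which the bonds change, the electronic energy at B3LYP-D3(BJ)/def2-SVP in the gas phase lies 11.5 kcal/mol below the complex of the two partners; C4-C3 measures 1.69 Å (bond order 0.89), N9-C1 measures 1.84 Å (0.77).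

At 76% of that stretch the path is not yet at its end: the energy there lies 32.4 kcal/mol above the minimum at the product end of the path. The whole path has a reaction energy that comes to -43.9 kcal/mol in electronic energy between the minima at the two ends of the path at B3LYP-D3(BJ)/def2-SVP in the gas phase.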